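Two molecules stand on the left, and the groups on their reacting atoms can be read from the drawing. In `[CH:1]#[N+:7][NH-:4]`, C1 carries one hydrogen and a triple bond to N7, which bears the positive charge. N7 is joined to N4, which carries one hydrogen and the negative charge. In `CC(=O)c1ccc([C:9]#[C:3]C)cc1`, a triple bond joins C9 and C3. C9 bears a benzene ring with an acetyl group in the para position, and C3 bears a methyl group.

What does the drawing make of these two molecules? The whole step reads `[CH:1]#[N+:7][NH-:4].CC(=O)c1ccc([C:9]#[C:3]C)cc1>>CC(=O)c1ccc(-[c:9]2[cH:1][n:7][nH:4][c:3]2C)cc1`. The new bonds are C1-C9 and N4-C3. The product, `CC(=O)c1ccc(-[c:9]2[cH:1][n:7][nH:4][c:3]2C)cc1`, has a ring of five atoms, in which C9 still bears the benzene ring and C3 still bears the methyl group. The step drawn here, read from left to right, is a 1,3-dipolar cycloaddition of a nitrile imine to an alkyne.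

Three questions are open. How high is the barrier at the level where the structures were optimised? What do other levels give for that barrier and for the reaction energy? And how large is each shift?

The saddle point and the minima on both sides were optimised at B3LYP-D3(BJ)/def2-SVP, and every other level named below is a single point on those geometries. For the energies, the level is B3LYP-D3(BJ)/def2-SVP in the gas phase, the energies are given in electronic energy and a barrier is counted from the complex of the two partners, unless something else is named.

So how high is the barrier on the optimised path? The calculation finds a barrier that comes to 14.3 kcal/mol above the complex of the two partners, in electronic energy at B3LYP-D3(BJ)/def2-SVP in the gas phase. For the step as a whole, the path ends with a reaction energy that comes to -100.9 kcal/mol between the minima at the two ends of the path, in electronic energy at B3LYP-D3(BJ)/def2-SVP in the gas phase.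

What does another functional give, with the basis set kept? Taking PBE0-D3(BJ)/def2-SVP next, on those geometries the calculation yields a barrier that comes to 13.5 kcal/mol above the complex of the two partners, in electronic energy at PBE0-D3(BJ)/def2-SVP//B3LYP-D3(BJ)/def2-SVP in the gas phase. The energy of the step then stands at a reaction energy that comes to -112.0 kcal/mol between the minima at the two ends of the path, in electronic energy at PBE0-D3(BJ)/def2-SVP//B3LYP-D3(BJ)/def2-SVP in the gas phase. How large is the shift? In electronic energy in the gas phase, the change from B3LYP-D3(BJ)/def2-SVP to PBE0-D3(BJ)/def2-SVP//B3LYP-D3(BJ)/def2-SVP moves the barrier, counted from the complex of the two partners, by 0.8 kcal/mol: the two values count as about the same.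

A third functional comes next, still with the same basis set. What does it give for the barrier? On the same geometries, the result is a barrier that comes to 16.4 kcal/mol above the complex of the two partners, in electronic energy at ωB97X-D/def2-SVP//B3LYP-D3(BJ)/def2-SVP in the gas phase. The step itself carries a reaction energy that comes to -110.5 kcal/mol between the minima at the two ends of the path, in electronic energy at ωB97X-D/def2-SVP//B3LYP-D3(BJ)/def2-SVP in the gas phase. And the shift for this pair of levels? In electronic energy in the gas phase, the change from B3LYP-D3(BJ)/def2-SVP to ωB97X-D/def2-SVP//B3LYP-D3(BJ)/def2-SVP raises the barrier, counted from the complex of the two partners, by 2.1 kcal/mol.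

One question remains, on the basis set. The third functional stays and the basis set is replaced. What are the numbers now? Here the saddle point stands at a barrier that comes to 16.4 kcal/mol above the complex of the two partners, in electronic energy at ωB97X-D/6-311+G(d,p)//B3LYP-D3(BJ)/def2-SVP in the gas phase. For the two ends of the path, the calculation has a reaction energy that comes to -104.9 kcal/mol between the minima at the two ends of the path, in electronic energy at ωB97X-D/6-311+G(d,p)//B3LYP-D3(BJ)/def2-SVP in the gas phase. What is the shift against the level of the optimisation? In electronic energy in the gas phase, the change from B3LYP-D3(BJ)/def2-SVP to ωB97X-D/6-311+G(d,p)//B3LYP-D3(BJ)/def2-SVP raises the barrier, counted from the complex of the two partners, by 2.1 kcal/mol.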